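`CC(=O)[C:5]#[N+:7][O-:4].CS[CH:1]=[CH2:3]`

The bonds change in a ring of five atoms: C1 and C3 of the alkene, and C5, N7 and O4 of the other partner. The alkene is `CS[CH:1]=[CH2:3]`, in which C1 carries the methylthio group and C3 is the methylene end. The other partner is `CC(=O)[C:5]#[N+:7][O-:4]`, a chain of three reacting atoms in which C5 bears the acetyl group, N7 has the formal positive charge and O4 the formal negative one.

The product `CS[C@H:1]1[O:4][N:7]=[C:5](C(C)=O)[CH2:3]1` shows what has to happen. C5-C3 forms and O4-C1 forms, so the chain and the alkene close to a ring. C3-C1 drops to a single bond, and C5-N7 drops from a triple to a double bond. The oxygen ends up on the carbon that holds the sulfur, and the acetyl-bearing carbon on the methylene end.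

Three things are open. Where do the atoms stand at the reactant end of the stretch in which the bonds change? Where on that stretch is the top of the energy, and how high is it? Do the two new bonds close together, or one after the other?

Two conventions come in here. For what follows, energies are given in electronic energy at B3LYP-D3(BJ)/def2-SVP in the gas phase, unless something else is named, and a barrier is counted from the complex of the two partners. As a measure of how much of a bond is there, the bond orders are of Wiberg's kind, in the IAO basis.

The reactant end is taken up now, and the things to look at are the two gaps across which the ring must close, one at the methylene end and one at the sulfur-bearing carbon. In the calculation, 2% into the stretch of the path in which the bonds change, the electronic energy at B3LYP-D3(BJ)/def2-SVP in the gas phase stands at 7.2 kcal/mol above the complex of the two partners; C5-C3 is 2.51 Å long (bond order 0.08), O4-C1 is 2.98 Å long (0.04).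

Where is the top? According to the computed path, the transition state comes at 20% of the stretch of the path in which the bonds change. The height of the saddle point comes out as a 9.8 kcal/mol barrier in electronic energy above the complex of the two partners at B3LYP-D3(BJ)/def2-SVP in the gas phase. On the same geometries the second method gives a 12.8 kcal/mol barrier in electronic energy above the complex of the two partners at ωB97M-V/def2-TZVP//B3LYP-D3(BJ)/def2-SVP in the gas phase.

Is there any stop between the closing of one gap and the closing of the other? As to the form of the profile, the path runs in one stage.

The sequence of the two new bonds remains. As for that sequence, along the path O4-C1 lags behind C5-C3.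

What is left to inspect lies toward the product end, and the place to look is again the pair of ring-closing contacts, the carbon-carbon one and the carbon-oxygen one. There, 75% into the stretch of the path in which the bonds change, the electronic energy at B3LYP-D3(BJ)/def2-SVP in the gas phase stands at 18.7 kcal/mol below the complex of the two partners; C5-C3 is 1.54 Å long (bond order 0.93), O4-C1 is 2.07 Å long (0.52).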